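In `COC[C:1]1=[CH:6][CH2:2][S:5](=O)(=O)[C@H:9]1C>>COC/[C:1]([CH:6]=[CH2:2])=[CH:9]/C.O=[S:5]=O` the bonds that have to be broken are C2-S5 and C9-S5, and both end at S5. The step drawn here, read from left to right, is a cheletropic loss of sulfur dioxide from a 3-sulfolene to a diene. The reactant `COC[C:1]1=[CH:6][CH2:2][S:5](=O)(=O)[C@H:9]1C` is a five-membered ring of C1, C6, C2, S5 and C9, with a double bond between C1 and C6. S5 carries two oxo oxygens and is joined to two ring carbons: C2 is a methylene with two hydrogens, while C9 bears one hydrogen and a methyl group and is a stereocentre. C1 carries a methoxymethyl group, and C6 carries one hydrogen. The drawing joins no new pair of atoms. Between carbons already bonded, C1-C9 rises to a double bond, C2-C6 rises to a double bond and C6-C1 drops to a single bond. The products are sulfur dioxide, `O=S=O`, and the open-chain diene `[CH2:2]=[CH:6]/[C:1](=[CH:9]\C)COC`, whose methyl group on C9 stands trans to the methoxymethyl group across C1-C9. No structure was relaxed in a solvent model: each such model acts on the gas-phase geometries as they are; all barriers rest on electronic energies from B3LYP-D3(BJ)/def2-SVP; a barrier is counted from the reactant at its lowest located minimum. This step's barrier stands at 23.5 kcal/mol in the gas phase and at 24.6 kcal/mol in a conductor-like polarizable continuum model of toluene, a shift of +1.1 kcal/mol with the change of medium. In the class as counted, 494 steps, the shifts centre on a median of +0.7 kcal/mol, with eight of ten inside +0.1 kcal/mol to +1.2 kcal/mol; this step is one of the counted; it lies within that span. When a further step of the class is taken up, add 0.7 kcal/mol to its barrier in the gas phase to estimate the one in the conductor-like model of toluene; the margin that goes with the estimate is 0.6 kcal/mol (so far does the span reach from its median); the margin tells how well the one medium's barrier can stand in for the other's, nothing on the continuum model's accuracy; more than half of the median shift is margin here (0.6 kcal/mol of 0.7 kcal/mol): the direction carries to a further step, the size much less so. With this step's own numbers the rule reads 23.5 kcal/mol plus 0.7 kcal/mol, or 24.2 kcal/mol, while the conductor-like model of toluene gives 24.6 kcal/mol; the two lie 0.4 kcal/mol apart, inside the margin; the barrier in the gas phase, left as it is, lies 1.1 kcal/mol from the value computed in the conductor-like model of toluene. This step's gas-phase barrier is better taken from ωB97M-V/def2-TZVP, which on the same geometries gives 39.7 kcal/mol.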